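At the reactant end of the path, before any bond has started to change, the step stands as `CC(C)/[CH:4]=[S+:9]/[O-:7].C[C:8](C)=[CH:3]C(F)(F)F>>CC(C)[C@H:4]1[S:9][O:7][C@H:3](C(F)(F)F)[C:8]1(C)C`. As drawn, from left to right, this step is a 1,3-dipolar cycloaddition of a sulfine (a thiocarbonyl oxide) to an alkene.

What are the two molecules? The sulfine `CC(C)/[CH:4]=[S+:9]/[O-:7]` has C4, S9 and O7 as its reacting atoms. C4 is doubly bonded to S9, and S9 is singly bonded to O7. As drawn, S9 bears a formal positive charge and O7 a formal negative charge. The alkene `C[C:8](C)=[CH:3]C(F)(F)F` has its double bond between C8 and C3.

What sits at the reacting atoms? C4 carries one hydrogen and an isopropyl group. S9 and O7 carry nothing beyond the atoms of the sulfine chain. C8 carries two methyl groups and no hydrogen. C3 carries one hydrogen and a trifluoromethyl group. The two ends of the alkene therefore differ as drawn: one bears two methyl groups, the other bears the trifluoromethyl group.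

Which atoms meet? Two bonds form, and both join the sulfine to the alkene. The new bond C4-C8 links the carbon end of the sulfine to the carbon with the two methyl groups. The new bond O7-C3 links the oxygen end of the sulfine to the carbon with the trifluoromethyl group. No hydrogen moves between the partners.

What happens to the bonds already there? C4-S9 drops to a single bond. C8-C3 drops to a single bond. S9-O7 is drawn single on both sides of the arrow.

What does the product look like? In `CC(C)[C@H:4]1[S:9][O:7][C@H:3](C(F)(F)F)[C:8]1(C)C` the atoms C4, S9, O7, C3 and C8 are joined in a ring of five atoms, and neither S9 nor O7 carries a formal charge. S9 stands between C4 and O7, and O7 stands between S9 and C3. C8 stands between C3 and C4, still with its two methyl groups. The isopropyl group stays on C4 and the trifluoromethyl group on C3, and the product is drawn with a defined configuration at both of these carbons.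

What shape does the transition state have? The reacting atoms C4, S9, O7, C3 and C8 form a ring of five atoms at the saddle point, and the transition state is exo.

A path runs from that saddle point down to both ends. Where along it does the saddle point lie, and where does this step stand among its like?

Energies are electronic, at B3LYP-D3(BJ)/def2-SVP in the gas phase, counted from the complex of the two partners; how far a bond has come means the share made of its change in Wiberg bond order between the path's two ends. 21.0 kcal/mol is the barrier, -27.7 kcal/mol the reaction energy. At the saddle point C4-C8 measures 2.21 Å (bond order 0.39) and O7-C3 measures 2.08 Å (bond order 0.36). The 299 steps of its class, computed alike, have a median of 37% for how far the two forming bonds have come at the saddle point, and eight of ten lie between 33% and 39%; here it is 39% on the mean: this step lies at the upper edge of that span. Of these steps the half with a reaction energy of -30.6 kcal/mol or under has its saddle points at a median of 36%, the other half at 38%: in this class the bonds have come less far at the saddle points of the more downhill steps; this step is of the less downhill half. From class to class: of the 87 classes computed alike, the third whose median reaction energies are the most downhill (-107.9 kcal/mol to -31.5 kcal/mol) has its classes' saddle points at a median of 27%, the middle third 39%, the third at the uphill end (-9.5 kcal/mol to +39.7 kcal/mol) 51%; this step's class, at -30.6 kcal/mol, is of the middle third; for related steps textbooks know this direction, the more downhill the earlier the saddle point, as the Hammond postulate. A basis as small as def2-SVP describes oxidised sulfur poorly. With the geometries unchanged, a better level, ωB97M-V/def2-TZVP, gives this step a barrier of 29.1 kcal/mol and a reaction energy of -22.8 kcal/mol. At ωB97M-V/def2-TZVP the median reaction energy for this step's class would be about -27 kcal/mol in place of -30.6 kcal/mol.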